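Student: if a paper quotes one barrier for this cycloaddition, how far does that number depend on the level it was taken at?

Let us begin with what has to happen to the bonds. The diene `C[C:7]([CH:6]=[CH2:2])=[CH2:5]` meets the acrylamide `NC(=O)[CH:1]=[CH2:4]`. Two bonds form: C2-C1 is a new bond, and C5-C4 is a new bond as well. Inside the diene, C2-C6 drops to a single bond and C7-C5 drops to a single bond, while C6-C7 between them rises to a double bond. In the amide partner, C1-C4 drops to a single bond. The result is `C[C:7]1=[CH:6][CH2:2][C@@H:1](C(N)=O)[CH2:4][CH2:5]1`, a cyclohexene that carries the methyl group on C7 and the amide group on C1.

At the saddle point the reacting atoms form a ring of six atoms; the diene is s-cis and the approach is endo.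

Now we need energies, and with them a convention: the level is B3LYP-D3(BJ)/def2-SVP in the gas phase and the energies are given in electronic energy, unless something else is named; a barrier is counted from the separated molecules. The saddle point and the minima on both sides were optimised at that level, and every other level is a single point on those same structures. How high is the climb at the geometry's own level? For this approach the optimisation leads to a 10.3 kcal/mol barrier in electronic energy above the separated molecules at B3LYP-D3(BJ)/def2-SVP in the gas phase. What is released once the ring is closed? The answer is a reaction energy of -47.5 kcal/mol in electronic energy between the separate, relaxed molecules of the two sides at B3LYP-D3(BJ)/def2-SVP in the gas phase.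

What do the other levels make of the same structures? Take them one by one, by name. The next level on these geometries yields a 19.9 kcal/mol barrier in electronic energy above the separated molecules at B3LYP/def2-SVP//B3LYP-D3(BJ)/def2-SVP in the gas phase. As for the difference, set against B3LYP-D3(BJ)/def2-SVP, B3LYP/def2-SVP//B3LYP-D3(BJ)/def2-SVP raises the barrier, counted from the separated molecules, by 9.6 kcal/mol, both in electronic energy in the gas phase. Its value for the whole step is a reaction energy of -39.0 kcal/mol in electronic energy between the separate, relaxed molecules of the two sides at B3LYP/def2-SVP//B3LYP-D3(BJ)/def2-SVP in the gas phase.

Then comes another name, with an 8.5 kcal/mol barrier in electronic energy above the separated molecules at PBE0-D3(BJ)/def2-SVP//B3LYP-D3(BJ)/def2-SVP in the gas phase. Here, set against B3LYP-D3(BJ)/def2-SVP, PBE0-D3(BJ)/def2-SVP//B3LYP-D3(BJ)/def2-SVP lowers the barrier, counted from the separated molecules, by 1.8 kcal/mol, both in electronic energy in the gas phase. For the step as a whole the single points give a reaction energy of -58.0 kcal/mol in electronic energy between the separate, relaxed molecules of the two sides at PBE0-D3(BJ)/def2-SVP//B3LYP-D3(BJ)/def2-SVP in the gas phase.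

One level remains, and it also comes with another basis set. It returns a 17.4 kcal/mol barrier in electronic energy above the separated molecules at ωB97M-V/def2-TZVP//B3LYP-D3(BJ)/def2-SVP in the gas phase, and for the whole step a reaction energy of -47.4 kcal/mol in electronic energy between the separate, relaxed molecules of the two sides at ωB97M-V/def2-TZVP//B3LYP-D3(BJ)/def2-SVP in the gas phase. On the difference, set against B3LYP-D3(BJ)/def2-SVP, ωB97M-V/def2-TZVP//B3LYP-D3(BJ)/def2-SVP raises the barrier, counted from the separated molecules, by 7.1 kcal/mol, both in electronic energy in the gas phase.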